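On seeing `CC(C)(C)OC(=O)[C@H]1C[C@@H](C(=O)O)[N@H+:1]1[C@@:5](Oc1ccccc1)(OC(C)(C)C)[O-:6].c1[nH:7][c:3](=[O:4])ccc1>>[C@:5]([OH:6])(Oc1ccccc1)(OC(C)(C)C)[N:1]1[C@H](C(=O)O)C[C@@H]1C(=O)OC(C)(C)C.[OH:4][c:3]1[n:7]cccc1`, the forecaster reasoned that the charge-separated reactant would be very unstable in the gas phase. The step is a proton relay through 2-pyridone which converts a zwitterionic tetrahedral adduct into the neutral one. The substrate is built on a four-membered ring of three carbons and one nitrogen. N1 is that nitrogen: it carries H1 and a formal positive charge, and it is bonded to C5. The two ring carbons bonded to N1 bear a tert-butyl ester group and a carboxylic acid group. C5 bears a phenoxy group, a tert-butoxy group and O6, which has a formal negative charge. In the pyridone, H7 is bonded to N7, and O4 is the carbonyl oxygen on C3. Two bonds form, O6-H7 and H1-O4, and two break, N1-H1 and N7-H7. In the products N1 is neutral, O6 is a hydroxyl oxygen on C5, and the second product is the hydroxypyridine, with the former H1 on O4.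

The forecaster argued that neutralising the charges should release a lot of energy, even after paying for the hydroxypyridine tautomer, which it mistook for the less favoured one; in the gas phase the free hydroxypyridine is slightly more stable than the pyridone. It reasoned that the ring nitrogen should be a fairly poor base. It reasoned that the electron-withdrawing groups beside N1 would make H1 more acidic, which should favour transfer. The forecaster pictured the pyridone as well preorganised, with H7 and O4 able to span O6 and N1. It concluded that a strongly exothermic transfer between such partners would need only slight reorganisation. The forecaster reasoned from this to its estimate of the barrier. It reasoned that O6 would be the strongest base present, and that H7 should therefore be the more advanced proton, leaving the ring with pyridonate character that would pull H1 from N1. It expected an early step, with H1 somewhat closer to N1 than to O4 and N1-H1 stretched from its usual length.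

OrbMol v2 (a neural network potential) gave structures and energies. The zero is the reactant-side minimum, in gas-phase electronic energy; in that minimum the molecules form a single complex. This step carries a reaction energy of -3.1 kcal/mol from one end of the path to the other, with the products still together as one complex. For the climb itself the calculation gives a barrier of 6.2 kcal/mol, and the blind guess of 3.0 kcal/mol for the barrier ended up 3.2 kcal/mol too low. The start is one located arrangement of the partners, in one conformer, which need not be the lowest.

Now the geometry and the bonding of the saddle point. GFN2-xTB yielded the bond orders, of Wiberg's kind. For the proton H7, the reactant has N7-H7 at 1.04 Å at the path's reactant end, and the product has O6-H7 of length 0.99 Å at the path's product end. The saddle point has an N7-H7 distance of 1.33 Å in the transition state and O6-H7 at 1.16 Å in the transition structure. The same structure shows an N7-H7 bond order of 0.38 and an O6-H7 bond order of 0.49. Among the bonds between non-hydrogen atoms, the transition state has a C5-O6 bond order of 1.13, an N1-C5 bond order of 0.83 and an O4-C3 bond order of 1.34.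

The remaining proton is H1. Its bond to N1 in the reactant appears as N1-H1 at 1.04 Å at the reactant end of the path. The saddle point has an N1-H1 bond order of 0.59 in the transition structure and N1-H1 at 1.16 Å at the transition state. The guess of 1.15 Å for N1-H1 ended up 0.01 Å too short. On the oxygen side, the product has H1-O4 at 0.99 Å in the path's last minimum. The saddle point shows an H1-O4 bond order of 0.29 at the saddle and H1-O4 at 1.37 Å at the transition state. The forecast of 1.38 Å for H1-O4 was 0.01 Å too long. The potential imitates ωB97M-V in def2-TZVPD. The energy of the saddle point was lowered by three tenths of a kcal/mol, to match DFT on related steps. Electronic energies hold no zero-point energy, while a hydrogen moves in this step.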